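`C[C:4](=[O:5])[C@H:6](c1ccco1)[SiH3:9]>>C/[C:4]([O:5][SiH3:9])=[CH:6]/c1ccco1`

`C[C:4](=[O:5])[C@H:6](c1ccncc1)[SiH3:9]>>C/[C:4]([O:5][SiH3:9])=[CH:6]/c1ccncc1`

The two reactions shown share their class: either one, taken from left to right as drawn, is a 1,3-shift of a silyl group from carbon to oxygen.

The same four atoms carry the change in the 2-furyl member and in the 4-pyridyl member: C4, O5, C6 and Si9. On the left-hand side of each reaction stands a ketone. C4 is its carbonyl carbon, with a methyl group on it and a double bond to O5. Bonded to C4 is C6, a carbon that holds one hydrogen, the ring and the silyl group, attached through Si9. On the right-hand side of each stands a silyl enol ether, again a single molecule. The right-hand side has a new bond, Si9-O5, and the bond Si9-C6 is lost. C4-O5 drops to a single bond, and C6-C4 rises to a double bond. The one group that is changed is the ring. The 2-furyl member carries a five-membered ring with one oxygen in it, and the 4-pyridyl member a six-membered ring with one nitrogen in it. On each side of the arrow, that ring is bonded directly to C6, an atom whose bonds change.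

Two reaction energies within 1.0 kcal/mol of each other are too close to call; otherwise the more negative one is named as the lower; only the kind of energy changes; level and medium stay B3LYP-D3(BJ)/def2-SVP and the gas phase; neither kind of energy has structures of its own: structures and harmonic frequencies are those of B3LYP-D3(BJ)/def2-SVP; one definition serves both members: right-hand side less left-hand side, taken between the reactant and the product, each at its lowest located minimum; zero-point correction means adding, for each molecule, the energy that its harmonic vibrations keep at absolute zero.

For the reaction energy in electronic energy the calculation returns -10.8 kcal/mol for the 2-furyl member and -9.1 kcal/mol for the 4-pyridyl member: a difference of 1.7 kcal/mol, and the 2-furyl member lies lower.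

The reaction energies in the zero-point-corrected energy are -10.1 kcal/mol (the 2-furyl member) and -8.6 kcal/mol (the 4-pyridyl member); the 2-furyl member's reaction energy is the lower of the two, by 1.5 kcal/mol.

Run the 4-pyridyl member's reaction forwards and the 2-furyl member's backwards, on paper: the energy of that exchange is the 4-pyridyl member's reaction energy less the 2-furyl member's.

The 2-furyl member's reaction energy shifts by +0.7 kcal/mol between electronic energy and the zero-point-corrected energy; the 4-pyridyl member's shifts by +0.5 kcal/mol; the difference between the two changes by 0.2 kcal/mol, from +1.7 kcal/mol to +1.5 kcal/mol.

In this class, where 196 pairs of 185 reactions are counted, signs aside, the median is 0.2 kcal/mol for a reaction energy's shift and 0.2 kcal/mol for a difference's change, and 0.4 kcal/mol bounds the change in eight pairs out of ten; 145 pairs can be ranked in electronic energy, and in the zero-point-corrected energy the ranking is unchanged in 143, reversed in none and lost, as too close, in 2; this pair was itself counted.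

On a further pair from this class, take the difference as it stands in electronic energy and use that value in the zero-point-corrected energy: eight pairs out of ten stay within 0.4 kcal/mol; the lower member stays the lower in 143 of 145 pairs that can be ranked; single reaction energies are shifted no more than differences in this class: 0.2 kcal/mol against 0.2 kcal/mol in the median; what is measured is the change of the kind of energy, not the error of the harmonic treatment.

This pair's own difference changes by 0.2 kcal/mol between the two settings, within the rule's 0.4 kcal/mol; and the 2-furyl member keeps the lower reaction energy from electronic energy to the zero-point-corrected energy.

How often such an estimate holds was counted on some computed cases of the class; for further cases it may hold less often.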